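A: The forecaster's first thought concerned the alkene in `O1[C@H]2[C@@H](N=C1SC[CH:4]=[CH2:5])O[C@H](CO)[C@@H](O)[C@@H]2O.c1c(F)ccc([C:3]#[N+:2][O-:6])c1>>c1cc([C:3]2=[N:2][O:6][C@@H:4]([CH2:5]2)CSC2=N[C@H]3O[C@H](CO)[C@H]([C@@H]([C@H]3O2)O)O)ccc1F`. Read left to right, the step is a cycloaddition of a nitrile oxide to a terminal alkene. The forecaster was given the structures, the bonds that change, the method and the questions, and no number. The forecaster judged that alkene essentially unactivated.

B: Even with a sulfur atom on the allyl group?

A: The forecaster reasoned that the methylene group would keep the sulfur apart from the alkene. It argued that the sulfur would offer only a mild inductive effect. The forecaster expected the alkene to react much like propene.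

B: And the two contacts at the saddle point?

A: The forecaster thought the carbon-carbon bond would run ahead of the carbon-oxygen bond. It reasoned that the dipole carbon C3 would have the larger orbital coefficient and that the terminal carbon C5 would be open to attack.

B: So C4-O6 would be the longer contact?

A: The forecaster expected that, with the substituent at C4 stretching it further. It guessed one length for C5-C3 and a longer one for C4-O6.

B: And the height of the barrier?

A: The forecaster reasoned from simple additions of nitrile oxides to monosubstituted alkenes. It judged that the fluorophenyl group would change the reactivity only slightly. It expected bending the nitrile oxide to be the main cost. It assumed that dispersion from the large partners would trim the figure.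

B: Which setting do the calculated values belong to?

A: The measure is gas-phase electronic energy, from the separated molecules. Geometries and energies were produced by the neural network potential OrbMol v2. The potential aims to copy ωB97M-V/def2-TZVPD. A small network trained on related steps at the potential's target DFT level corrected geometries and energies alike.

B: What is the barrier?

A: The computation shows a barrier that comes to 7.1 kcal/mol. The blind forecast of 12.0 kcal/mol for the barrier lies 4.9 kcal/mol over the calculated value. One initial conformer stands behind the barrier.

B: What separates the two sides of the step?

A: The drawn step carries an energy of reaction of -56.3 kcal/mol between the separate, relaxed molecules of the two sides.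

B: What do the bonds look like at the saddle point?

A: GFN2-xTB gave the Wiberg bond orders and the charges. The two forming bonds appear as C5-C3 with a bond order of 0.27 at the transition state, with C4-O6 with a bond order of 0.19. The bonds present in the reactants appear as C5-C4 with a bond order of 1.69, C3-N2 with a bond order of 2.06 and N2-O6 with a bond order of 1.38.

B: And the charge on each partner?

A: The substrate has given up electron density at the transition state, and the fluorophenyl nitrile oxide has taken up electron density at the saddle point.

B: What do the new bonds measure once made?

A: In the calculation the new ring has C5-C3 measuring 1.50 Å at the path's product end, with C4-O6 at 1.44 Å at the path's end.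

B: Back at the saddle point, what is the carbon-carbon distance?

A: The computed structure has C5-C3 at 2.15 Å at the saddle point. The forecast of 2.24 Å for C5-C3 is 0.09 Å longer than the calculated value.

B: And the carbon-oxygen distance?

A: There the computed geometry shows C4-O6 measuring 2.30 Å in the transition structure. The forecast of 2.42 Å for C4-O6 is 0.12 Å longer than the calculated value.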